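What do you see on the reacting atoms of `CO[C:1]1=[CH:8][C:5](C)(C)[S:6][CH:2]=[CH:4]1`? Two methyl groups stand on C5, the saturated ring carbon next to S6, and a methoxy group stands on C1. C8, C2 and C4 each carry one hydrogen. On the right of the arrow you have `CO/[C:1]([CH:8]=[C:5](C)C)=[CH:4]/[CH:2]=[S:6]`. The step drawn here, read from left to right, is a six-electron ring opening of a 2H-thiopyran, in which the bond from sulfur to the saturated ring carbon breaks, to an open-chain thiocarbonyl compound with a cis middle double bond. Now read the ring with me. Its six atoms run C1, C8, C5, S6, C2, C4 and back to C1, and you find two double bonds drawn in it, C8-C1 and C4-C2, joined through the single bond C1-C4. S6 has two single bonds, to C5 and to C2. Which bond breaks? S6-C5 breaks, and the ring is open. What is new in the chain? C5-C8 rises to a double bond, and C5 bears its two methyl groups at the end of the chain. C1-C4 rises to a double bond, with the methoxy group on C1. S6-C2 rises to a double bond, and S6 is now a terminal thiocarbonyl sulfur. C8-C1 and C4-C2 each drop to a single bond. The two barriers are taken from the reactant at its lowest located minimum; one level serves throughout, B3LYP-D3(BJ)/def2-SVP in the gas phase, for geometries and harmonic frequencies too; in this class one molecule passes through the saddle point. To the electronic barrier is added the change in zero-point energy, the energy that a molecule's vibrations keep even at absolute zero. With zero-point energy the barrier of this step reads 17.6 kcal/mol, in electronic energy 18.9 kcal/mol: they differ by the correction, -1.3 kcal/mol. Among 53 steps of this class the correction runs from -1.5 kcal/mol to -1.2 kcal/mol in four cases of five, with -1.4 kcal/mol as its median; the step told here lies inside that range. To estimate a further step of this class, take 1.4 kcal/mol off its electronic barrier and expect to be within 0.2 kcal/mol, as for at least four in five counted steps. Here: 18.9 kcal/mol less 1.4 kcal/mol leaves 17.5 kcal/mol, against 17.6 kcal/mol computed: 0.1 kcal/mol apart, inside the margin. B3LYP-D3(BJ)/def2-SVP puts this step's electronic barrier too low: on the same geometries ωB97M-V/def2-TZVP gives 27.2 kcal/mol.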